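First the structures, as drawn: `CC[C:7](=O)[O:8]/[C:2](C)=[N:6]/c1cccc(C#N)c1>>CC[C:7](=O)[N:6](c1cccc(C#N)c1)[C:2](C)=[O:8]`. As drawn, from left to right, this step is a Mumm rearrangement. The forecaster pictured one concerted motion through a cyclic arrangement of N6, C2, O8 and C7. I keep that picture in mind and read the drawing.

On the left, C7 is bonded to O8. C7 also carries a carbonyl oxygen and an ethyl group. O8 sits on C2, and C2 carries a methyl group. C2 is double-bonded to N6. N6 carries a benzene ring with a cyano group at the meta position. On the right, N6 is bonded to C7, to C2 and to the ring. C2 is now a carbonyl carbon with O8 as its oxygen. So N6-C7 forms and O8-C7 breaks. That much I can commit to from the drawing alone.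

Next, the height of the barrier. The forecaster judged N6 a weak nucleophile because of its double bond to C2 and the cyano group on its ring. The forecaster judged the carbonyl at C7 only moderately electrophilic. The forecaster reasoned that the cyclic arrangement and the weak nucleophile would both push the barrier up. The forecaster guessed a number from these two costs.

Then the lengths. The forecaster expected N6-C7 to be longer than O8-C7 at the saddle point. It reasoned that C7 would be moving toward a tetrahedral-like arrangement while the carbon-oxygen bond would have stretched only partway.

Then the look of the saddle point. The forecaster reasoned that bond making and bond breaking would be roughly balanced. It thought the cyclic geometry would force both partial bonds to comparable lengths. The forecaster concluded that the transition state should lie centrally on the path.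

I turn to the calculation now. I fix the terms for energy: unless something else is named, an energy here is an electronic energy at B3LYP-D3(BJ)/def2-TZVP on geometries from B3LYP-D3(BJ)/def2-SVP in the gas phase and a barrier is counted from the minimum at the reactant end of the path. I take the barrier before anything else. The calculation gives a barrier of 15.8 kcal/mol above the minimum at the reactant end of the path, in electronic energy at B3LYP-D3(BJ)/def2-TZVP//B3LYP-D3(BJ)/def2-SVP in the gas phase. The blind forecast of 28.0 kcal/mol for the barrier in electronic energy above the minimum at the reactant end of the path at B3LYP-D3(BJ)/def2-TZVP//B3LYP-D3(BJ)/def2-SVP in the gas phase turned out 12.2 kcal/mol too high. The other end of the path comes next, with a reaction energy of -12.1 kcal/mol between the minima at the two ends of the path, in electronic energy at B3LYP-D3(BJ)/def2-TZVP//B3LYP-D3(BJ)/def2-SVP in the gas phase.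

Now the new bond. The optimised saddle point has N6-C7 measuring 1.91 Å at the transition state. The forecast of 1.95 Å for N6-C7 turned out 0.04 Å too long, which counts as a hit. The path ends with N6-C7 measuring 1.43 Å at the product end of the path.

The bond that breaks is next. The path opens with O8-C7 measuring 1.41 Å at the reactant end of the path. The saddle point has O8-C7 measuring 1.80 Å at the transition state. The forecast of 1.85 Å for O8-C7 turned out 0.05 Å too long, which counts as a hit.

I want the bond orders now. By bond order is meant the Wiberg bond order in the IAO basis, by charge the IAO charge, at B3LYP-D3(BJ)/def2-SVP. The saddle point carries a bond order of 0.41 for N6-C7 at the transition state and a bond order of 0.44 for O8-C7. The drawing also moves the double bond: C2-N6 drops to a single bond and C2-O8 rises to a double bond. At the saddle point I find a bond order of 1.35 for C2-O8 and a bond order of 1.47 for C2-N6.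

Charges, atom by atom. O8 has a charge of -0.33 e on O8 at the reactant end of the path and a charge of -0.42 e on O8 at the transition state. N6 has a charge of -0.33 e on N6 at the reactant end of the path and a charge of -0.29 e on N6 at the transition state. C7 has a charge of 0.54 e on C7 at the reactant end of the path and a charge of 0.50 e on C7 at the transition state.

How far have the two bonds come? N6-C7 has made 38% of its change in bond order. O8-C7 has made 52% of its change in bond order. On average the two forming and breaking bonds stand at 45% of their change in bond order. The blind forecast that the transition state would be central holds: the saddle point is central.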